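`Cl[C:3]#[N+:8][N-:5]c1ccccc1.C[C:4]#[CH:9]`

What stays the same in both reactions? One partner, `Cl[C:3]#[N+:8][N-:5]c1ccccc1`, is untouched: a chain of C3, N8 and N5, with chlorine on C3 and a phenyl ring on N5. The other partner always brings a triple bond between C4 and C9, and C9 always carries its hydrogen. You can read the whole event off the methyl case: `Cl[C:3]#[N+:8][N-:5]c1ccccc1.C[C:4]#[CH:9]>>C[c:4]1[n:5](-c2ccccc2)[n:8][c:3](Cl)[cH:9]1`. Two bonds form, C3-C9 and N5-C4. The product `Cc1cc(Cl)nn1-c1ccccc1` has a five-membered ring.

What changes, then? One group, the one on C4: you have a methyl group in `C#CC` and a methoxymethyl group in `C#CCOC`. Notice where it sits: directly on an atom that gains a bond, with N5 as the new neighbour. That leaves you with three open questions. What happens to the barrier? What do the two new bonds look like at each transition state? Where does each reaction end?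

For the energies, the level is ωB97M-V/def2-TZVP//B3LYP-D3(BJ)/def2-SVP in the gas phase, the energies are given in electronic energy and a barrier is counted from the separated molecules, unless something else is named. Take the barrier now. In the calculation, going from the methyl member to the methoxymethyl member lowers the barrier in electronic energy above the separated molecules at ωB97M-V/def2-TZVP//B3LYP-D3(BJ)/def2-SVP in the gas phase by 2.0 kcal/mol, from 5.3 kcal/mol to 3.3 kcal/mol.

Next, look inside each transition state. The group stands on C4, and the bond to ask about is N5-C4. How long is it in each member? Then turn to C3-C9 at the other end of the partner. How far have the two forming bonds come, and how evenly? For the bond changes, the bond orders are of Wiberg's kind, in the IAO basis, at B3LYP-D3(BJ)/def2-SVP. Here the calculation finds that the two members are about the same in the C3-C9 distance, the N5-C4 distance, the mean share of their change in bond order that the two forming bonds have made and the synchronicity, all at the transition state. And where on the path does the saddle point fall? The transition state is early in both members.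

Now the end of the path, which you can draw for yourself: `Cc1cc(Cl)nn1-c1ccccc1` for the methyl member, `COCc1cc(Cl)nn1-c1ccccc1` for the methoxymethyl member. What separates them there? Comparing the two sides of each reaction, the reaction energy in electronic energy between the separate, relaxed molecules of the two sides at ωB97M-V/def2-TZVP//B3LYP-D3(BJ)/def2-SVP in the gas phase for the methoxymethyl member, -118.7 kcal/mol, is lower than that for the methyl member, -115.6 kcal/mol.

Now set the first barrier result beside the one from the method that built the geometries: the barrier in electronic energy above the separated molecules at B3LYP-D3(BJ)/def2-SVP in the gas phase for the methoxymethyl member, -0.6 kcal/mol, is lower than that for the methyl member, 1.2 kcal/mol.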